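Problem as set: take the step `N/[C:6]([O:7][CH3:9])=[CH:8]\C=O>>N[C:6](=[O:7])[C@H:8](C=O)[CH3:9]`, in which a methyl group changes its place within one molecule. How high is the barrier, and what kind of transition state is it in terms of position? The convention for the answer: what follows is electronic energy at B97-D3/def2-mSVP in the gas phase wherever nothing else is named, with each barrier counted from the reactant as the data set optimised it. The data set of Grambow, Pattanaik and Green gives the geometries and the energies at B97-D3/def2-mSVP; ours, on these geometries, are the bond orders, the charges and any energy named at B3LYP-D3(BJ)/def2-SVP; for the saddle point the set checked that the motion of the imaginary mode fits the bonds that change, and it reports no path followed down from it. The data set lists this step in the opposite direction: the side told here as the reactant is the one that it lists as the product, and the barrier told here is counted from the data set's own energies of the saddle point and of that side.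

Solution, beginning with what the drawn structures say. The reactant `[CH3:9][O:7]/[C:6](N)=[CH:8]/C=O` has a methoxy group and an amino group on C6, and C6 is double-bonded to C8, which carries the aldehyde group and one hydrogen. The product `[CH3:9][C@@H:8](C=O)[C:6](N)=[O:7]` is one molecule with an amide carbonyl at C6 and the methyl carbon C9 on C8. Four bonds are involved. C9-O7 breaks. C9-C8 forms. C8-C6 drops to a single bond. C6-O7 rises to a double bond. The reacting atoms C9, O7, C6 and C8 make a ring of four atoms at the transition state, so this is a shift of the methyl group from one terminus of a three-atom unit to the other.

Question one: how high is the climb? The forecaster reasoned that a methyl shift forced into so small a ring is orbitally unfavourable, so it expected an intrinsically large barrier. It pictured a methyl with cationic character over an anion-like fragment made of O7, C6 and C8. The forecaster thought that the amino group would push electron density into that fragment and that the aldehyde group would pull it out, so the barrier should be softened compared with a plain enol ether.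

For this case the calculation gives a barrier of 51.9 kcal/mol in electronic energy at B97-D3/def2-mSVP in the gas phase (above the reactant as the data set optimised it). On the barrier: the blind forecast of 50.0 kcal/mol for the barrier in electronic energy at B97-D3/def2-mSVP in the gas phase (above the reactant as the data set optimised it) was 1.9 kcal/mol too low, which counts as a hit.

Question two: where do the two sides stand in energy? The calculation gives a reaction energy in electronic energy at B97-D3/def2-mSVP in the gas phase (between the two sides as the data set optimised them) that comes to -21.0 kcal/mol. For the way back it gives a reverse barrier of 73.0 kcal/mol in electronic energy at B97-D3/def2-mSVP in the gas phase (above the product as the data set optimised it).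

Question three: what does the saddle point look like at the two bonds to C9? The forecaster argued that trading the carbon-carbon double bond for an amide carbonyl should release energy, so it expected a transition state close to the reactant. It guessed that the breaking bond would be stretched only moderately and that the forming bond would still be long.

As reference lengths, the calculation has C9-O7 at 1.43 Å in the reactant as the data set optimised it, and C9-C8 at 1.54 Å in the product as the data set optimised it. The saddle point shows C9-O7 at 2.10 Å and C9-C8 at 2.47 Å at the transition state. On the breaking bond: the forecast of 1.98 Å for C9-O7 was 0.12 Å too short, which counts as a hit. On the forming bond: the forecast of 2.20 Å for C9-C8 was 0.27 Å too short.

Question four: how far has each bond changed in that one picture? A note on definitions: charges are IAO charges and bond orders are Wiberg bond orders in the IAO basis, at B3LYP-D3(BJ)/def2-SVP on the data set's geometries. The saddle point has C9-O7 with a bond order of 0.37 at the transition state and C9-C8 with a bond order of 0.35. As shares of the change: C9-O7 has made 62% of its change in bond order, and C9-C8 has made 35% of its change in bond order. Comparing the two: C9-O7 is further along than C9-C8 at the transition state. The backbone of the ring shows C8-C6 with a bond order of 1.13 at the transition state and C6-O7 with a bond order of 1.43.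

Question five: how much charge sits on the methyl carbon and on the oxygen? For the reactant the calculation gives a charge of -0.18 e on C9 in the reactant as the data set optimised it and a charge of -0.32 e on O7. For the transition state it gives a charge of -0.22 e on C9 at the transition state and a charge of -0.45 e on O7.

Last question, the position: on average the two forming and breaking bonds stand at 48% of their change in bond order, and this is a central transition state. By this measure it lies further from the reactant than the forecaster expected.

Answer: a barrier of 51.9 kcal/mol in electronic energy at B97-D3/def2-mSVP in the gas phase (above the reactant as the data set optimised it); a central transition state.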